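`COC(=O)[c:7]1nc[cH:6][n:2][n:3]1.CCO[C:4]#[CH:1]`

Four bonds to make or break, by atom label: C7-C4, C6-C1, C7-N3 and N2-C6, in this step as drawn: `COC(=O)[c:7]1nc[cH:6][n:2][n:3]1.CCO[C:4]#[CH:1]>>CCO[c:4]1[c:7](C(=O)OC)nc[cH:6][cH:1]1.[N:2]#[N:3]`. As drawn, from left to right, this step is a Diels-Alder reaction of a triazine or pyridazine with an alkyne in which dinitrogen leaves in the same kinetic step. From the saddle point the path followed at this level leads down to the aromatic ring and dinitrogen and passes the bicyclic adduct's geometry without stopping at a minimum.

On the left, `COC(=O)[c:7]1nc[cH:6][n:2][n:3]1` is the triazine: a six-membered ring with three nitrogens and a methyl ester group on one ring carbon. Its partner `[CH:1]#[C:4]OCC` is ethoxyacetylene, a terminal alkyne with an ethoxy group at the other end of the triple bond. On the right, `CCO[c:4]1[cH:1][cH:6]cn[c:7]1C(=O)OC` is a pyridine, a six-membered ring with one nitrogen, carrying the methyl ester and ethoxy groups on neighbouring ring carbons, and `[N:2]#[N:3]` is dinitrogen. Two bonds are new on the product side: C7-C4 and C6-C1, each joining a ring carbon of the triazine to one alkyne carbon. Two bonds are gone: C7-N3 and N2-C6, the ring bonds that tied the neighbouring nitrogens N3 and N2 to carbon. Those two nitrogens leave the ring as a pair, and N3-N2 is drawn as the triple bond of dinitrogen on the product side. C4-C1, the triple bond of the alkyne on the left, is a ring bond of the pyridine on the right. As for what sits at the reacting atoms, C7 carries the methyl ester group, C4 carries the ethoxy group, and C1 and C6 carry one hydrogen each.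

Geometries, harmonic frequencies and energies are all computed at B3LYP-D3(BJ)/def2-SVP in the gas phase; the class is one in which two molecules become two others; a reaction energy here is the product side's energy less the reactant side's, taken between the separate, relaxed molecules of the two sides. This step's reaction energy is -108.4 kcal/mol in electronic energy and -107.5 kcal/mol with zero-point energy: a correction of +0.9 kcal/mol. Zero-point energy is what vibrations hold even at absolute zero: the correction is the product side's zero-point energy less the reactant side's. Over all 2,071 computed steps in which two molecules become two others, whatever their class, none larger than 23 non-hydrogen atoms, the corrections have their median at +1.2 kcal/mol; -0.2 kcal/mol to +1.8 kcal/mol holds four in five; where no class is known, add 1.2 kcal/mol to the electronic reaction energy and keep a margin of 1.4 kcal/mol. A step run backwards has the opposite correction, though, so that estimate holds only for steps like those counted. Among 156 counted steps of this class the median correction is +1.0 kcal/mol; +0.6 kcal/mol to +1.4 kcal/mol holds four in five; the step told here stands inside that range. Knowing the class sharpens the estimate: add 1.0 kcal/mol to the electronic reaction energy of a further step to reach the one with zero-point energy, margin 0.4 kcal/mol, that range's farthest reach from its median; neither margin says how accurate a reaction energy is at this level: each measures the spread of the correction. On this step, by the count of molecules alone, -108.4 kcal/mol plus 1.2 kcal/mol gives -107.2 kcal/mol, 0.3 kcal/mol from the computed -107.5 kcal/mol: inside the count's margin of 1.4 kcal/mol. With the class known, -108.4 kcal/mol plus 1.0 kcal/mol comes to -107.4 kcal/mol, which leaves 0.1 kcal/mol to the computed -107.5 kcal/mol, inside the class's margin of 0.4 kcal/mol; of the two the class's rule lands nearer.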